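Look at what is drawn on the board. `Fc1ccc([C:8]#[N+:7][O-:9])cc1` has a fluorophenyl ring on C8, and C8 is triple-bonded to N7, which carries the positive charge; O9, bonded to N7, carries the negative one. `COC[C:4]#[CH:3]` has a methoxymethyl group on C4, a hydrogen on C3, and a triple bond between those two carbons.

How can these two molecules lie across each other? There are two ways, and each closes a ring of five atoms. On the substituted carbon at oxygen path, `Fc1ccc([C:8]#[N+:7][O-:9])cc1.COC[C:4]#[CH:3]>>COC[c:4]1[o:9][n:7][c:8](-c2ccc(F)cc2)[cH:3]1`, C8-C3 and O9-C4 form, and `COCc1cc(-c2ccc(F)cc2)no1` has the methoxymethyl group on the ring carbon bonded to oxygen. On the substituted carbon at carbon path, `Fc1ccc([C:8]#[N+:7][O-:9])cc1.COC[C:4]#[CH:3]>>COC[c:4]1[c:8](-c2ccc(F)cc2)[n:7][o:9][cH:3]1`, C8-C4 and O9-C3 form, and `COC[c:4]1[cH:3][o:9][n:7][c:8]1-c1ccc(F)cc1` has the methoxymethyl group on the ring carbon bonded to C8.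

Which way would you bet from the structures alone? The forecaster reasoned that the alkyne's occupied orbital should have its large lobe on C3. It also reasoned that the dipole's empty orbital should have its large lobe on C8, and it expected these two lobes to pair up in a C8-C3 bond. The forecaster thought that the aryl ring and the methoxymethyl group would be brought together on the substituted carbon at carbon path, while on the rival path they would end up apart. The forecaster judged that the mild donation of the methoxymethyl group would leave the orbital bias in place. The forecaster expected that the substituted carbon at oxygen path would have the lower barrier. The forecaster reasoned that the gap should be clear but limited because the alkyne carries a saturated carbon. It then guessed a figure for that gap.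

For the energies, here the level is ωB97M-V/def2-TZVP//B3LYP-D3(BJ)/def2-SVP in the gas phase, energies are told in electronic energy and a barrier is measured from the separated molecules, save where something else is named. On the direction of the gap, the blind forecast that the substituted carbon at oxygen path would have the lower barrier holds: the barrier in electronic energy above the separated molecules at ωB97M-V/def2-TZVP//B3LYP-D3(BJ)/def2-SVP in the gas phase on the substituted carbon at carbon path, 14.2 kcal/mol, is higher than that on the substituted carbon at oxygen path, 13.0 kcal/mol. The blind forecast of 3.0 kcal/mol for the gap by which the substituted carbon at oxygen path would lie below the other, both barriers taken in electronic energy above the separated molecules at ωB97M-V/def2-TZVP//B3LYP-D3(BJ)/def2-SVP in the gas phase, came out 1.8 kcal/mol too large, which counts as a hit.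

Now follow each path to its transition state. How far have the new bonds come? Here by bond order is meant the Wiberg bond order in the IAO basis, at B3LYP-D3(BJ)/def2-SVP. C8-C3 stands at 22% of its change in bond order at the transition state of the substituted carbon at oxygen path, and O9-C4 stands at 15% of its change in bond order. Turn to the rival path, where C8-C4 stands at 21% of its change in bond order at the transition state of the substituted carbon at carbon path and O9-C3 stands at 19% of its change in bond order. At the transition state of the substituted carbon at carbon path, C8-C4 and O9-C3 are about equally far along.

So what is the verdict on the two saddle points? The barrier in electronic energy above the separated molecules at ωB97M-V/def2-TZVP//B3LYP-D3(BJ)/def2-SVP in the gas phase of the substituted carbon at oxygen path lies 1.2 kcal/mol below that of the substituted carbon at carbon path. As a verdict, the substituted carbon at oxygen path is favoured over the substituted carbon at carbon path, of the paths computed.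

What sets the two transition states apart? Start with their place on the path: the transition state is early in both paths. Next comes the progress of the forming bonds: the mean share of their change in bond order that the two forming bonds have made at the transition state of the substituted carbon at carbon path, 20%, and that at the transition state of the substituted carbon at oxygen path, 19%, are about the same. How evenly do those bonds move? Here the synchronicity at the transition state of the substituted carbon at oxygen path, 0.83, is smaller than that at the transition state of the substituted carbon at carbon path, 0.94. And the product side? For the two ring products, the reaction energy in electronic energy between the separate, relaxed molecules of the two sides at ωB97M-V/def2-TZVP//B3LYP-D3(BJ)/def2-SVP in the gas phase on the substituted carbon at carbon path, -85.5 kcal/mol, and that on the substituted carbon at oxygen path, -86.2 kcal/mol, are about the same. One last comparison stays for you to read: the barrier in electronic energy above the separated molecules at B3LYP-D3(BJ)/def2-SVP in the gas phase on the substituted carbon at carbon path, 9.7 kcal/mol, and that on the substituted carbon at oxygen path, 8.9 kcal/mol, are about the same.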